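A: Start with what the forecaster could see. It had the two drawn structures, `[CH:3]#[C:4][C:9]#[N:5]` and `[C-]#C[C+]=N`, the list of bonds that change, the method and the medium. It saw no energy, no length and no geometry from the calculation.

B: And what do the drawings alone say?

A: The reactant is a chain of four heavy atoms, C3, C4, C9 and N5, with H3 on the terminal carbon C3. In the product the former H3 sits on N5. C3-H3 breaks and N5-H3 forms. As drawn, C3 ends with a negative formal charge and C9 with a positive one. The labelled reaction is `[CH:3]#[C:4][C:9]#[N:5]>>[NH:5]=[C+:9][C:4]#[C-:3]`.

B: The hydrogen goes from one end of the chain to the other. How did the forecaster picture that?

A: The forecaster reasoned that the chain would have to bring its two ends toward each other. It expected both triple bonds to bend away from linearity, and it expected that bending to be costly. The forecaster argued that the chain would have no flexible single bond to take up the bending. It also thought that the cyano group would help only through the lone pair on the nitrogen.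

B: And the product side of the argument?

A: The forecaster judged that giving up the two triple bonds for a carbene-like carbon would be expensive, though that count is wrong for the product as drawn, where C3-C4 stays triple and only C9-N5 drops to a double bond. It combined that cost with the bending penalty, and from the two it expected its barrier.

B: What about the look of the transition state?

A: The forecaster reasoned that the transition state should look like the product. It expected the bond from carbon to hydrogen to be stretched a good deal, and it expected the bond from nitrogen to hydrogen to be fairly short already. The position it guessed was late.

B: Then the geometry. What ring do the reacting atoms make?

A: At the saddle point they form a ring of five atoms: the four chain atoms and H3. The calculation gives N5-H3 at 1.42 Å and C3-H3 at 1.47 Å at the transition state. For reference, the path begins with C3-H3 measuring 1.08 Å at the reactant end of the path and closes with N5-H3 measuring 1.01 Å at the product end of the path.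

B: Lengths are one gauge. How far have the bonds changed?

A: A convention is needed here: by bond order is meant the Wiberg bond order in the IAO basis, by charge the IAO charge. In those terms C3-H3 has covered 52% of the way to its product bond order at the transition state, and N5-H3 has covered 37% of the way to its product bond order. As a mean, on average the two forming and breaking bonds stand at 44% of their change in bond order.

B: Does the hydrogen transfer come in separate phases?

A: The calculation finds that along the path the bonds change in one stage, with a synchronicity of 0.84 at the transition state.

B: And the chain itself?

A: The calculation gives C4-C3 with a bond order of 2.18 at the transition state, C9-N5 with a bond order of 2.21 and C4-C9 with a bond order of 1.16.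

B: What charge does the moving hydrogen carry?

A: The calculation puts 0.27 e on H3 and -0.30 e on N5.

B: Now the energies. On what footing?

A: For all of them, the level is B3LYP-D3(BJ)/def2-SVP in the gas phase and the energies are given in electronic energy, unless something else is named; a barrier is counted from the minimum at the reactant end of the path. The calculation gives a barrier of 114.8 kcal/mol in electronic energy above the minimum at the reactant end of the path at B3LYP-D3(BJ)/def2-SVP in the gas phase. For the whole step it gives a reaction energy of 45.6 kcal/mol in electronic energy between the minima at the two ends of the path at B3LYP-D3(BJ)/def2-SVP in the gas phase.

B: Then go through the items one at a time. The breaking bond?

A: On C3-H3: the blind forecast of 1.45 Å for C3-H3 at the transition state came out 0.02 Å too short, which counts as a hit.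

B: The forming bond?

A: On N5-H3: the forecast of 1.20 Å for N5-H3 came out 0.22 Å too short.

B: The position of the saddle point?

A: On that point, the blind forecast that the transition state would be late does not hold: the saddle point is central.

B: And the height?

A: On the barrier, the blind forecast of 88.0 kcal/mol for the barrier in electronic energy above the minimum at the reactant end of the path at B3LYP-D3(BJ)/def2-SVP in the gas phase came out 26.8 kcal/mol too low.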